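In `CN=[C:2]=[N:1]COC.C[C:8](=[O:7])[OH:5]>>C/N=[C:2](/[NH:1]COC)[O:7][C:8](C)=[O:5]` two bonds have to be made, N1-H5 and C2-O7, and one has to be broken, O5-H5.

What are the two molecules that carry these atoms? One partner, `CN=[C:2]=[N:1]COC`, has a central carbon, C2, joined by double bonds to two nitrogen atoms. One of these nitrogens is N1, which bears a methoxymethyl group through its methylene carbon. The other nitrogen bears a methyl group. Neither nitrogen has a hydrogen on it, and C2 has none either. The other partner, `C[C:8](=[O:7])[OH:5]`, is acetic acid. Its carbon C8 bears a methyl group, a double bond to O7 and a single bond to O5, and O5 bears H5.

What does the product look like as drawn? In `C/N=[C:2](/[NH:1]COC)[O:7][C:8](C)=[O:5]` the atom C2 has three neighbours: N1, O7 and the methyl-bearing nitrogen, to which it remains joined by a double bond. N1 now bears the methoxymethyl group, the former H5 and C2. O7 links C2 to C8, and C8 bears the methyl group and O5.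

As drawn, from left to right, this step is an addition of a carboxylic acid to a carbodiimide over a ring of six, giving the O-acylisourea.

Where does the hydrogen go? H5 starts on O5 and ends on N1: O5-H5 breaks and N1-H5 forms. The oxygen that binds C2 is therefore O7, and the oxygen that gives up the hydrogen is O5, so the two oxygens of the acid take different parts in the step.

What happens to the bonds between atoms that stay joined? As drawn, N1-C2 drops to a single bond. O7-C8 drops to a single bond as well, and C8-O5 rises to a double bond. The two oxygens thus exchange their places as drawn: O7 starts as the doubly bonded oxygen and ends as the link, while O5 starts as the hydroxyl oxygen and ends doubly bonded to C8.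

What sits on or next to the reacting atoms? N1 has the methylene carbon of the methoxymethyl group beside it, and the ether oxygen of that group stands one atom further out. C2 has the methyl-bearing nitrogen beside it. C8 has its methyl group.

A bond's progress is the share made of its change in Wiberg bond order from end to end of the path; the energies, electronic, in the gas phase, at B3LYP-D3(BJ)/def2-SVP, count from the complex of the two partners. 15.0 kcal/mol up to the saddle point, -5.2 kcal/mol from end to end of the path. The saddle point in numbers: N1-H5 1.16 Å (bond order 0.56), C2-O7 2.11 Å (bond order 0.22) and O5-H5 1.35 Å (bond order 0.31). On the mean the three forming and breaking bonds have come 49% of their way at the saddle point; the 47 steps of its class computed alike show a median of 48%, eight of ten between 43% and 51%: this step lies inside that span. These steps split at their median reaction energy, -5.9 kcal/mol: the more downhill half has its saddle points at a median of 47%, the other half at 50%: in this class the bonds have come less far at the saddle points of the more downhill steps; this step is of the less downhill half. Three classes, computed alike and ordered by their median reaction energies, each with that median and, behind it, the median of how far the bonds have come at its saddle points: 258 steps of the kind a 1,3-dipolar cycloaddition of a nitrone to an alkyne: -43.2 kcal/mol, 31%; 227 steps of the kind a 1,3-dipolar cycloaddition of an azimine to an alkene: -29.2 kcal/mol, 38%; this step's own class, 47 steps: -5.9 kcal/mol, 48%. On a next step of this step's class allow for 5 points to either side of the class's median: eight of ten or more of its steps lie within that; less far the more downhill that next step is.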